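Which groups sit on the reacting atoms of `C[c:10]1[n:9][n:3][cH:4][n:11][n:1]1.O=[N+]([O-])[CH:2]=[CH2:6]>>C[C@:10]12[N:9]=[N:3][C@H:4]([N:11]=[N:1]1)[CH2:6][C@@H:2]2[N+](=O)[O-]`? C10 carries the methyl group and C4 carries one hydrogen. C2 carries the nitro group and one hydrogen, and C6 is the methylene end. N9 and N1 flank C10, while N3 and N11 flank C4.

What does each partner offer as drawn? `C[c:10]1[n:9][n:3][cH:4][n:11][n:1]1` is a six-membered ring of four nitrogens and two carbons. The two carbons stand opposite each other in the ring, and the nitrogens between them come in directly joined pairs: N9 with N3, and N1 with N11. `[CH2:6]=[CH:2][N+](=O)[O-]` has one carbon-carbon double bond, C2-C6.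

Which ends meet? The product links C10 to C2 and C4 to C6. The ring carbon with the methyl group is joined to the carbon with the nitro group, and the ring carbon with the hydrogen is joined to the methylene end.

Which bonds change? Two bonds form, C10-C2 and C4-C6, and none breaks as drawn. C2-C6 drops to a single bond. Around the ring, C10-N1, C10-N9, N3-C4 and N11-C4 each drop to a single bond. N1-N11 and N9-N3 each rise to a double bond.

What stands at the end of the step? `C[C@:10]12[N:1]=[N:11][C@H:4]([CH2:6][C@@H:2]1[N+](=O)[O-])[N:3]=[N:9]2` is a bicycle with C10 and C4 as its bridgeheads. Three bridges of two atoms each link them: N1 and N11, N9 and N3, C2 and C6. The methyl group stays on C10, and the nitro group stays on C2.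

How high is the pass between the two partners and this bicycle?

No structure was relaxed in a solvent: each number there rests on single points at the gas-phase geometries and is set against the gas phase; energies are electronic, at B3LYP-D3(BJ)/def2-SVP, the barrier counted from the complex of the two partners; 0.5 kcal/mol or less counts as about the same. For this saddle point the calculation gives a barrier of 17.2 kcal/mol in the gas phase.

With the conductor-like model, acetonitrile lowers the barrier by 1.1 kcal/mol; toluene lowers it by 0.5 kcal/mol: the second counts as about the same as in the gas phase. With SMD, acetonitrile lowers the barrier by 0.4 kcal/mol; toluene raises it by 0.9 kcal/mol: the first counts as about the same as in the gas phase. The two continuum models part most for toluene: SMD gives a barrier 1.4 kcal/mol higher than the conductor-like model.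

The charges are IAO charges. The labelled atoms are the ring atoms C10, N9, N3, C4, N11 and N1 and the alkene carbons C2 and C6; at them C10-C2 and C4-C6 form, C2-C6, C10-N1, C10-N9, N3-C4 and N11-C4 drop to single bonds, and N1-N11 and N9-N3 rise to double bonds. Signs aside, the labelled atoms bear about as much charge at the transition state as at the reactant end of the path. Of every 100 steps computed alike whose labelled atoms bear about as much charge, signs aside, at the transition state, acetonitrile in the conductor-like model lowers the barrier in 51, leaves it about the same in 33 and raises it in 16: this step is one of the 51 with the lower barrier; in SMD acetonitrile leaves this step's barrier about the same.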